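Put yourself in the forecaster's seat and look at `C[C@@H]1C[C@@H]1[C@H:2]([OH:6])[CH3:5]>>[CH4:5].C[C@@H]1C[C@@H]1[CH:2]=[O:6]`. The forecaster thought at once of a methane elimination in which four atoms must meet. What is there to read off the drawing? In the reactant `C[C@@H]1C[C@@H]1[C@H:2]([OH:6])[CH3:5]`, C2 carries the hydroxyl oxygen O6, the methyl carbon C5 and a cyclopropyl ring of three carbons. H6 sits on O6. On the product side you find methane, `[CH4:5]`, and the aldehyde `C[C@@H]1C[C@@H]1[CH:2]=[O:6]`. So C5-H6 forms, O6-H6 breaks, C5-C2 breaks, and C2-O6 rises to a double bond.

How did the reasoning go from there? The forecaster reasoned that a saturated methyl carbon has no lone pair with which to take up a hydrogen. It reasoned that C5-C2 would therefore have to be substantially broken before C5 could bind H6. The forecaster concluded that the barrier should be very high, above those it would give to the loss of dihydrogen or water from an alcohol. The forecaster thought that the cyclopropyl group could donate from its ring bonds into C2, and that this should take something off the barrier.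

And the geometry? The forecaster pictured H6 sitting between O6 and C5, with the methyl group moved away from C2. It reasoned that oxygen is the more electronegative partner and that the methyl would behave like a carbanion-like leaving group. The forecaster expected O6-H6 to be stretched moderately and C5-H6 to be still long. Seeing the hydrogen in the middle and the carbon-carbon bond stretched, the forecaster judged that the transition state would be central.

The energies at ωB97X-D3/def2-TZVP are electronic energies in the gas phase, each side as the set optimised it, the molecules of a side together as one complex: the energies and the saddle point come from the data set of Grambow, Pattanaik and Green, which checked that the motion of the imaginary mode fits the bonds that change and reports no path followed down from the saddle point. Ours, at B3LYP-D3(BJ)/def2-SVP on the set's geometries, are the bond orders (Wiberg, IAO basis), the IAO charges and any energy named at that level.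

Now you can look at the saddle point itself, where the reacting atoms C2, O6, H6 and C5 form a ring of four atoms. Take the new bond to the methyl carbon: the optimised structure has a C5-H6 distance of 1.36 Å at the transition state, against a C5-H6 distance of 1.09 Å in the products' complex. On that length, the blind forecast of 1.50 Å for C5-H6 at the transition state was 0.14 Å too long, which counts as a hit. What about the hydroxyl bond? The calculation finds an O6-H6 distance of 0.96 Å in the reactant and an O6-H6 distance of 1.33 Å at the transition state. The forecast of 1.20 Å for O6-H6 was 0.13 Å too short, which counts as a hit. The third bond of the ring shows a C5-C2 distance of 1.52 Å in the reactant and a C5-C2 distance of 1.95 Å at the transition state.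

How far has each bond come in bond order? Here the answer is this: C5-H6 stands at 30% of its change in bond order, O6-H6 stands at 72% of its change in bond order, and C5-C2 stands at 56% of its change in bond order. For the average, the three forming and breaking bonds have made 53% of their change in bond order on average. As to the look of the saddle point, the blind forecast that the transition state would be central holds: the saddle point is central.

You may also want the motion at that point: the computed structure has a single imaginary frequency of 2098i cm-1.

How do the two sides compare in energy? The step comes with a 7.5 kcal/mol reaction energy. For the way back there is an 81.2 kcal/mol reverse barrier above the products' complex. And how high is the climb in the forward direction? In the calculation you meet a barrier above the reactant that comes to 88.7 kcal/mol. For this height, the blind forecast of 88.0 kcal/mol for the barrier was 0.7 kcal/mol too low, which counts as a hit.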